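`C[CH:3]=[N+:5]=[N-:9].CC(C)[C:2]1=[CH:6]CCC1`

Start with a ring, everyone: at the saddle point of this step, the reacting atoms form a ring of five atoms, C3, N5, N9, C6 and C2. Where do those atoms come from? Look at the reaction as drawn: `C[CH:3]=[N+:5]=[N-:9].CC(C)[C:2]1=[CH:6]CCC1>>CC(C)[C@@:2]12CCC[C@@H:6]1[N:9]=[N:5][C@@H:3]2C`.

The step drawn here, read from left to right, is a 1,3-dipolar cycloaddition of a diazo compound to an alkene.

C3, N5 and N9 make up the chain of the first molecule. C3 carries a methyl group, N5 the formal positive charge and N9 the formal negative one. In the second molecule, C2 and C6 are the two carbons of the ring double bond. C2 carries the isopropyl group, and C6 carries one hydrogen.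

Which bonds must change? C3-C2 forms, and N9-C6 forms. C3-N5 drops to a single bond. C2-C6 drops to a single bond as well. In the product, C2 is bonded to four carbons.

The saddle point and the minima on both sides were optimised at B3LYP-D3(BJ)/def2-SVP, and every other level you meet today is a single point on those geometries. So what can you ask? How high is the barrier at each level? What reaction energy does each level give? How far does each single point stand from the geometry's own level?

The setting, unless another is named: electronic energy, B3LYP-D3(BJ)/def2-SVP, the gas phase, with a barrier measured from the separated molecules. Begin where the geometries were found: the calculation gives a 13.1 kcal/mol barrier in electronic energy above the separated molecules at B3LYP-D3(BJ)/def2-SVP in the gas phase. The first single point brings a 16.0 kcal/mol barrier in electronic energy above the separated molecules at B3LYP-D3(BJ)/def2-TZVP//B3LYP-D3(BJ)/def2-SVP in the gas phase. The second single point brings a 15.3 kcal/mol barrier in electronic energy above the separated molecules at PBE0-D3(BJ)/def2-TZVP//B3LYP-D3(BJ)/def2-SVP in the gas phase.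

Now the reaction energies, in the same order of levels. For the geometry's own level, you have a -34.3 kcal/mol reaction energy in electronic energy between the separate, relaxed molecules of the two sides at B3LYP-D3(BJ)/def2-SVP in the gas phase. The first single point brings a -29.8 kcal/mol reaction energy in electronic energy between the separate, relaxed molecules of the two sides at B3LYP-D3(BJ)/def2-TZVP//B3LYP-D3(BJ)/def2-SVP in the gas phase. The second brings a -39.3 kcal/mol reaction energy in electronic energy between the separate, relaxed molecules of the two sides at PBE0-D3(BJ)/def2-TZVP//B3LYP-D3(BJ)/def2-SVP in the gas phase.

Back to the barrier, then, and to the shifts. What does the first single point do to it? In electronic energy in the gas phase, the change from B3LYP-D3(BJ)/def2-SVP to B3LYP-D3(BJ)/def2-TZVP//B3LYP-D3(BJ)/def2-SVP raises the barrier, counted from the separated molecules, by 2.9 kcal/mol. And the second? In electronic energy in the gas phase, the change from B3LYP-D3(BJ)/def2-SVP to PBE0-D3(BJ)/def2-TZVP//B3LYP-D3(BJ)/def2-SVP raises the barrier, counted from the separated molecules, by 2.2 kcal/mol.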